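`C[C@H:3](c1ccccc1)[CH2:8][O:2][CH:1]=[O:7]>>C[C:3](c1ccccc1)=[CH2:8].[O:2]=[CH:1][OH:7]`

`C[C@@H:3](c1ccc([N+](=O)[O-])cc1)[CH2:8][O:2][CH:1]=[O:7]>>C[C:3](c1ccc([N+](=O)[O-])cc1)=[CH2:8].[O:2]=[CH:1][OH:7]`

As drawn, from left to right, either reaction is an ester pyrolysis (syn elimination of an acid from a carboxylic or carbonic ester).

The phenyl member and the 4-nitrophenyl member share the same working end. Each is a formate ester: the carbonyl carbon C1 bears one hydrogen, the carbonyl oxygen O7 and the ester oxygen O2. O2 is joined to the methylene carbon C8, and C8 is joined to C3. C3 bears the hydrogen H3, a methyl group and an aromatic ring.

In both reactions the H3-O7 bond forms, while the H3-C3 bond and the C8-O2 bond break. As drawn, C3-C8 rises to a double bond, O2-C1 rises to a double bond, and C1-O7 drops to a single bond. At the transition state the reacting atoms form a ring of six atoms: C3, H3, O7, C1, O2 and C8.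

The one group that is changed is on the aromatic ring. The 4-nitrophenyl member has a nitro group on the ring carbon opposite the one bonded to C3, and the phenyl member has a hydrogen at that position. The ring itself is attached directly to C3, an atom that loses one bond and gains another. The nitrogen of the nitro group is further off, with four ring carbons between it and C3.

Each reaction gives formic acid, with the former H3 now on O7, and an alkene with a methylene end at C8. C3 of the alkene keeps the methyl group and the aromatic ring, and the nitro group stays on that ring in the product of the 4-nitrophenyl member.

Both media use one set of geometries, optimised in the gas phase; either member's barrier starts from the reactant at its lowest located minimum; two barriers that lie 1.0 kcal/mol or less apart count as too close to call; the barriers are given in electronic energy, all of them at B3LYP-D3(BJ)/def2-SVP.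

In the gas phase the barrier is 47.1 kcal/mol for the phenyl member and 45.9 kcal/mol for the 4-nitrophenyl member: the 4-nitrophenyl member has the lower barrier, by 1.2 kcal/mol.

In a conductor-like polarizable continuum model of toluene, the phenyl member has a barrier of 47.1 kcal/mol and the 4-nitrophenyl member one of 45.9 kcal/mol, a gap of 1.2 kcal/mol with the 4-nitrophenyl member as the lower.

The barriers move by 0.0 kcal/mol for the phenyl member and by 0.0 kcal/mol for the 4-nitrophenyl member between the gas phase and the conductor-like model of toluene; the gap, the 4-nitrophenyl member's barrier less the phenyl member's, stays at -1.2 kcal/mol: unchanged to the tenth.

Among 195 counted pairs that 216 reactions of the class form, the same change of medium moves a barrier by 0.4 kcal/mol in the median and a pair's gap by 0.4 kcal/mol, sizes without sign; eight of ten gaps move by 0.8 kcal/mol or less; among the 136 pairs with a called gap in the gas phase the order is the same in the conductor-like model of toluene for 130, the other way round for none and too close to call for 6; this pair is one of those counted.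

Where a further pair of the class comes in, the estimate of the gap in the conductor-like model of toluene is the gap in the gas phase, to within 0.8 kcal/mol in eight cases of ten; a single barrier moves no further here than a gap: 0.4 kcal/mol in the median against 0.4 kcal/mol; these numbers leave aside how near the continuum model comes to the truth.

With 0.0 kcal/mol, the move of this pair's gap lies within the allowance of 0.8 kcal/mol; the pair's order holds: the 4-nitrophenyl member has the lower barrier in the gas phase and in the conductor-like model of toluene.

How often such an estimate holds was counted on some computed cases of the class; for further cases it may hold less often.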